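`C[C:2]1=[C:6](Oc2ccccc2)[CH2:3]O[CH2:5]1>>C[c:2]1[c:6](Oc2ccccc2)[cH:3]o[cH:5]1.[H][H]`

`C[C:2]1=[C:6](C(F)F)[CH2:3]O[CH2:5]1>>C[c:2]1[c:6](C(F)F)[cH:3]o[cH:5]1.[H][H]`

Each of the two reactions drawn here, read from left to right, is a loss of dihydrogen from a five-membered ring (a 1,4-elimination across the ring).

The single change between the phenoxy member and the difluoromethyl member is the group on C6: in the phenoxy member an oxygen atom links C6 to a benzene ring, and in the difluoromethyl member C6 carries a carbon with two fluorine atoms and one hydrogen. The rest of the two reactants is the same. Each is a dihydrofuran, a five-membered ring of C2, C6, C3, C5 and one oxygen atom, which stands between C3 and C5. C2 and C6 share the ring's double bond, C2 carries a methyl group, and C3 and C5 are the two ring methylene carbons. In both reactions H5-H3 forms, while C3-H3 and C5-H5 break. C6-C2 drops to a single bond, C3-C6 rises to a double bond, and C2-C5 rises to a double bond. The changed group sits on C6, an atom that neither gains nor loses a neighbour; C6 is bonded directly to C3, which gives up H3, and lies two bonds from C5, which gives up H5. The products of each reaction are dihydrogen and a furan with the methyl group on C2 and the changed group on C6.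

Every barrier below is an electronic energy in the gas phase; two barriers that lie 1.0 kcal/mol or less apart count as too close to call; each structure is the one optimised at B3LYP-D3(BJ)/def2-SVP, whatever the level of its energy; the zero of both barriers is the reactant at its lowest located minimum. At B3LYP-D3(BJ)/def2-SVP the calculation gives 51.6 kcal/mol for the phenoxy member and 52.3 kcal/mol for the difluoromethyl member; at 0.7 kcal/mol apart the two are too close to call. For the phenoxy member the barrier at B3LYP-D3(BJ)/def2-TZVP is 53.4 kcal/mol, for the difluoromethyl member it is 54.5 kcal/mol; the gap is 1.1 kcal/mol, and the lower barrier is the phenoxy member's. The change from B3LYP-D3(BJ)/def2-SVP to B3LYP-D3(BJ)/def2-TZVP moves the phenoxy member's barrier by +1.8 kcal/mol and the difluoromethyl member's by +2.2 kcal/mol; with its sign, as the difluoromethyl member's barrier less the phenoxy member's, the gap reads +0.7 kcal/mol and then +1.1 kcal/mol: a move of 0.4 kcal/mol. Among 213 counted pairs that 178 reactions of the class form, a single barrier moves by a median of 0.9 kcal/mol, the gap of a pair by a median of 0.1 kcal/mol, signs left aside; eight of ten gaps stay within 0.2 kcal/mol; 60 of the pairs have a gap that is called at B3LYP-D3(BJ)/def2-SVP: at B3LYP-D3(BJ)/def2-TZVP the order is kept in 56 of these, turned round in none and too close to call in 4; this pair is one of those counted. If a further pair of this class is in question, the gap at B3LYP-D3(BJ)/def2-TZVP is estimated as the gap at B3LYP-D3(BJ)/def2-SVP, plus or minus 0.2 kcal/mol in eight cases of ten; a single barrier is another matter: its median move, 0.9 kcal/mol, is at least twice the gap's, 0.1 kcal/mol; the 0.2 kcal/mol comes from the spread of the gaps' moves and says nothing of the error of either level. With 0.4 kcal/mol, the move of this pair's gap lies beyond the allowance of 0.2 kcal/mol; too close to call at B3LYP-D3(BJ)/def2-SVP, the pair's order is called at B3LYP-D3(BJ)/def2-TZVP: the phenoxy member has the lower barrier.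

How often such an estimate holds was counted on some computed cases of the class; for further cases it may hold less often.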